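In `CC(C)C[CH2:2][S:9][S@:3](C)=[O:4]>>CC(C)C[CH:2]=[S:9].C[S:3][OH:4]`, the bond to be made is H2-O4, and the bonds to be broken are H2-C2 and S9-S3. As drawn, from left to right, this step is a syn elimination of a thiosulfinate over five centres, giving a thiocarbonyl compound and a sulfenic acid. The reactant `CC(C)C[CH2:2][S:9][S@:3](C)=[O:4]` holds two bonded sulfur atoms. C2 bears H2, one other hydrogen, an isobutyl group and S9; S9 links C2 to S3; S3 is a stereocentre bearing a methyl group and O4, drawn doubly bonded. At the saddle point the reacting atoms H2, C2, S9, S3 and O4 form a ring of five atoms. The products are `CC(C)C[CH:2]=[S:9]` and `C[S:3][OH:4]`. In the thiocarbonyl compound, C2-S9 rises to a double bond, and C2 bears the isobutyl group and one hydrogen. In the sulfenic acid, S3-O4 drops to a single bond, O4 bears the former H2, and S3 bears the methyl group and O4. On geometries from B3LYP-D3(BJ)/def2-SVP throughout: electronic energies in the gas phase, with barriers from the reactant at its lowest located minimum. +2.0 kcal/mol: by so much this step's barrier moves from B3LYP/def2-SVP, 15.7 kcal/mol, to B3LYP-D3(BJ)/def2-SVP, 17.7 kcal/mol. The moves of 96 steps computed alike in its class have the median +0.7 kcal/mol; eight of ten are found in the span from +0.1 kcal/mol to +1.9 kcal/mol: this step lies over the upper end of that span. The allowance is larger than the size of the class's median move, +0.7 kcal/mol, and carries more weight; the class's median added to the barrier at B3LYP/def2-SVP estimates the barrier at B3LYP-D3(BJ)/def2-SVP for a next step computed alike, 1.2 kcal/mol being the allowance: eight of ten or more of the steps counted came within the allowance. By themselves this step's two barriers differ by 2.0 kcal/mol; counting the median in, the sum is 16.4 kcal/mol, the distance 1.3 kcal/mol: outside the allowance. This step is itself among the 96 steps counted. The def2-SVP basis is too small for the bonds of oxidised sulfur. With the geometries unchanged, a better level, ωB97M-V/def2-TZVP, gives this step a barrier of 27.5 kcal/mol.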